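The question is which bonds change in the reaction of this aryl-bearing triene and how high its barrier is. The reactant `Cc1ccc(/[C:3](=[CH:2]/[CH:8]=[CH2:7])[CH:9]=[CH2:6])cc1` carries a para-methylphenyl group on C3, the one group on its six-carbon chain other than hydrogen, and the product is `Cc1ccc([C:3]2=[CH:9][CH2:6][CH2:7][CH:8]=[CH:2]2)cc1`. As drawn, from left to right, this step is a 6 pi electrocyclic ring closure.

The chain of the reactant runs C6, C9, C3, C2, C8, C7, with double bonds at C9-C6, C2-C3 and C7-C8 and single bonds at C3-C9 and C8-C2. C6 and C7 are the two ends of the chain: each is a methylene carbon with two hydrogens and no other group. C9, C2 and C8 each bear one hydrogen. C3 bears no hydrogen; its third partner is the para-methylphenyl group, which stands two bonds from C6 and three bonds from C7. Across the double bond C2-C3, as drawn, C9 and C8 stand on the same side, and the para-methylphenyl group stands opposite C8.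

C7-C6 forms, and this new bond joins the two methylene ends. C9-C6 drops to a single bond. C2-C3 drops to a single bond. C7-C8 drops to a single bond. C3-C9 rises to a double bond. C8-C2 rises to a double bond. No bond breaks, and no hydrogen changes its carbon, and the bonds of the para-methylphenyl group stand outside the list of changes.

New in the product is a six-membered carbon ring: C6 and C7 are now neighbouring ring methylene carbons, and C3, still bearing the para-methylphenyl group, is a ring carbon of a double bond.

In this class one molecule passes through the saddle point; level, geometries and harmonic frequencies: B3LYP-D3(BJ)/def2-SVP; an ideal gas, 298.15 K, 1 atm; barriers count from the reactant at its lowest located minimum. From electronic to Gibbs free energy a barrier adds three changes: zero-point energy, thermal enthalpy, and entropy times minus the temperature. This reaction's barrier: 26.8 kcal/mol in electronic energy, 28.0 kcal/mol in free energy; the correction is +1.2 kcal/mol. By itself the entropy term is +2.2 kcal/mol: on one molecule's way to the saddle point, translation and nearly all rotation stay as they were. 173 reactions of the class are counted: their median correction is +0.8 kcal/mol, and four of five run from 0.0 kcal/mol to +1.3 kcal/mol; here it lies inside that range. For a further reaction of the class: its electronic barrier plus 0.8 kcal/mol, margin 0.8 kcal/mol: enough in at least four of five counted reactions. 26.8 kcal/mol plus 0.8 kcal/mol makes 27.6 kcal/mol; computed: 28.0 kcal/mol; the gap, 0.4 kcal/mol, lies inside the margin.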